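`O=c1o[cH:5][cH:3][cH:8][c:6]1C(F)(F)F.CO[C:4]#[C:9]C>>CO[C:4]1=[C:9](C)[C@:6]2(C(F)(F)F)C(=O)O[C@H:5]1[CH:3]=[CH:8]2`

`O=c1o[cH:5][cH:3][cH:8][c:6]1F.CO[C:4]#[C:9]C>>CO[C:4]1=[C:9](C)[C@:6]2(F)C(=O)O[C@H:5]1[CH:3]=[CH:8]2`

Read from left to right, both reactions drawn here are of one class: each is a Diels-Alder reaction of a 2-pyrone with an alkyne.

The same alkyne serves in the trifluoromethyl member and the fluoro member: a methoxy group on C4, a methyl group on C9. The other partner in each is a pyrone, a six-membered ring of five carbons and one oxygen, with a carbonyl carbon beside that oxygen. Going round from the ring oxygen on its other side, the ring runs C5, C3, C8, C6, and C6 closes back onto the carbonyl carbon. C5, C3 and C8 each carry one hydrogen. C5 and C6 are the two ends of the diene.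

For both members, two bonds form: C6-C9 and C5-C4. Nothing breaks as drawn. C3-C5 and C6-C8 drop to single bonds, C8-C3 rises to a double bond, and the triple bond C9-C4 becomes a double bond.

The one change is the group on C6: a trifluoromethyl group in the trifluoromethyl member, a fluorine atom in the fluoro member. C6 gains a bond, so the changed group stands directly on a reacting atom, and it is also one atom away from the carbonyl oxygen's carbon partner in the ring's lactone link.

Each product is a bicyclic lactone. C6 now carries the changed group, C9, C8 and the carbonyl carbon; C5 carries its hydrogen, the ring oxygen, C3 and C4.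

The zero of both barriers is the separated molecules; the geometries come from B3LYP-D3(BJ)/def2-SVP for both levels; which barrier is the lower is said only for gaps over 1.0 kcal/mol; the barriers are given in electronic energy, in the gas phase.

The trifluoromethyl member's barrier stands at 15.8 kcal/mol and the fluoro member's at 14.8 kcal/mol at B3LYP-D3(BJ)/def2-SVP: the two lie 1.0 kcal/mol apart, too close to call.

For the trifluoromethyl member the barrier at ωB97M-V/def2-TZVP is 23.6 kcal/mol, for the fluoro member it is 19.0 kcal/mol; the gap is 4.6 kcal/mol, and the lower barrier is the fluoro member's.

With the change of level the trifluoromethyl member's barrier moves by +7.8 kcal/mol and the fluoro member's by +4.2 kcal/mol; taken as the fluoro member's barrier less the trifluoromethyl member's, the gap is -1.0 kcal/mol at B3LYP-D3(BJ)/def2-SVP and -4.6 kcal/mol at ωB97M-V/def2-TZVP, a move of 3.6 kcal/mol.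

Across 533 counted pairs of 315 reactions in this class, 4.6 kcal/mol is the median size of a barrier's move and 0.6 kcal/mol that of a gap's; eight of ten gaps move by 1.4 kcal/mol or less; 344 of the pairs have a gap that is called at B3LYP-D3(BJ)/def2-SVP: at ωB97M-V/def2-TZVP the order is kept in 251 of these, turned round in 14 and too close to call in 79; this pair is one of those counted.

When a further pair of the class is taken up, the gap at B3LYP-D3(BJ)/def2-SVP carries over to ωB97M-V/def2-TZVP as it is, within 1.4 kcal/mol in eight cases of ten; a single barrier is another matter: its median move, 4.6 kcal/mol, is at least twice the gap's, 0.6 kcal/mol; what is counted is what the change of level does to a pair's gap, not the error of either level.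

With 3.6 kcal/mol, the move of this pair's gap lies beyond the allowance of 1.4 kcal/mol; the order of the two is too close to call at B3LYP-D3(BJ)/def2-SVP and called at ωB97M-V/def2-TZVP, with the fluoro member the lower.

How often such an estimate holds was counted on some computed cases of the class; for further cases it may hold less often.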